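Notes to self on the boat path of this diene. What the forecaster could see: the drawn structures, the list of bonds that change, the method and medium, and the request for the boat shape. What it could not see: any computed length, bond order, charge or energy.

The structures first. The reactant is `COC(=O)C[C:4]([CH2:1][CH2:5][CH:3]=[CH2:7])=[CH2:8]` and the product is `COC(=O)C[C:4](=[CH2:1])[CH2:8][CH2:7][CH:3]=[CH2:5]`. Without labels both read `C=CCCC(=C)CC(=O)OC`, so the same connectivity stands on both sides of the arrow. C5-C1 breaks and C7-C8 forms. C3-C5 rises to a double bond and C1-C4 rises to a double bond. C7-C3 drops to a single bond and C4-C8 drops to a single bond. The reacting atoms C1, C4, C8, C7, C3 and C5 make a ring of six atoms at the transition state, and its shape is a boat. C4 carries the methylene group that leads on to the methyl ester.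

Now the forecast, retold briefly. The forecaster reasoned that a step with the same molecule at both ends is degenerate in energy. It reasoned that the transition state should therefore be central in bonding and in geometry. The forecaster thought that the carbon chain on C4 would favour bond making a little, and that this would pull both partial bonds in and take something off the barrier. The forecaster judged that the ester would have almost no electronic say, since it expected a group one carbon away from the reacting atoms to stay out of things. For the boat, the forecaster pictured two eclipsed allyl parts with C3 and C4 pushed toward each other, and it reasoned that some bonding overlap would be given up against the chair. It expected the boat to cost clearly more than the chair and to have somewhat stretched partial bonds. From all this the forecaster concluded that both partial bonds should come out equal in length, and that the barrier should be that of a chair path plus the boat penalty.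

On to the calculation, geometry before energy. The bond that has to go starts as C5-C1 at 1.53 Å at the reactant end of the path. At the saddle point the optimised structure has C5-C1 at 2.17 Å at the transition state. On this breaking bond: the forecast of 2.10 Å for C5-C1 is 0.07 Å shorter than the calculated value and counts as a hit. The new bond appears there as C7-C8 at 2.16 Å. The forecast of 2.10 Å for C7-C8 is 0.06 Å shorter than the calculated value and counts as a hit. Its end value is C7-C8 at 1.54 Å at the product end of the path.

Next question: how far has the bonding come at the top? A convention for my later self: by bond order is meant the Wiberg bond order in the IAO basis, by charge the IAO charge, at B3LYP-D3(BJ)/def2-SVP. The two sigma bonds show up as C7-C8 with a bond order of 0.44 at the transition state and C5-C1 with a bond order of 0.43. Around the ring, the other four are C3-C5 with a bond order of 1.47, C1-C4 with a bond order of 1.44 and C7-C3 with a bond order of 1.45, plus C4-C8 with a bond order of 1.43. In terms of progress, the two forming and breaking bonds have made 51% of their change in bond order on average. As for where the saddle point sits, the blind forecast that the transition state would be central holds: the transition state is central.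

Finally the energy. Convention: energies are given in enthalpy at PBE0-D3(BJ)/def2-SVP//B3LYP-D3(BJ)/def2-SVP in the gas phase, unless something else is named, and a barrier is counted from the minimum at the reactant end of the path. The end points differ by a reaction energy of 2.0 kcal/mol in enthalpy between the minima at the two ends of the path at PBE0-D3(BJ)/def2-SVP//B3LYP-D3(BJ)/def2-SVP in the gas phase. The climb through the boat comes out as a 39.1 kcal/mol barrier in enthalpy above the minimum at the reactant end of the path at PBE0-D3(BJ)/def2-SVP//B3LYP-D3(BJ)/def2-SVP in the gas phase. For the height, the blind forecast of 40.0 kcal/mol for the barrier in enthalpy above the minimum at the reactant end of the path at PBE0-D3(BJ)/def2-SVP//B3LYP-D3(BJ)/def2-SVP in the gas phase lies 0.9 kcal/mol over the calculated value and counts as a hit.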